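I start with the drawing: `COC[B@@H-:1](C)[N+:6](C)=[CH2:9]>>COC[B:1](C)[N:6](C)[CH3:9]`. B1 carries a methyl group, a methoxymethyl group, the hydrogen H1 and the nitrogen N6. N6 carries a methyl group and the methylene carbon C9, and a double bond joins N6 to C9. Boron bears a formal minus charge and nitrogen a formal plus charge. The step drawn here, read from left to right, is a hydride shift from boron to carbon in the Lewis adduct of a borane and an imine. The step starts from the Lewis adduct of the borane and the imine, and the B-N bond stays; the saddle point and the path are computed here for that adduct alone, in the gas phase.

Now I read off the changes. H1-C9 forms. B1-H1 breaks. C9-N6 drops to a single bond. Both formal charges are gone in the product, and boron is left with three neighbours. That gives me my questions. How far has H1 travelled at the saddle point? How far has each bond come? How high is the climb, and where does the step end?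

Distances are my starting point. I begin with a B1-H1 distance of 1.23 Å at the reactant end of the path. The saddle point has 1.91 Å for H1-C9 and 1.27 Å for B1-H1 at the transition state. Against that stands an H1-C9 distance of 1.10 Å at the product end of the path.

Next I need a measure of progress: by bond order is meant the Wiberg bond order in the IAO basis, by charge the IAO charge, at B3LYP-D3(BJ)/def2-SVP. H1-C9 stands at 11% of its change in bond order at the transition state. B1-H1 stands at 20% of its change in bond order. The two forming and breaking bonds have made 16% of their change in bond order on average. I also note a synchronicity of 0.72 at the transition state.

What about the bonds at N6? The saddle point has a C9-N6 bond order of 1.51 at the transition state and a B1-N6 bond order of 0.63.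

What charge does the travelling hydrogen carry? I set H1 with a charge of -0.06 e at the reactant end of the path beside H1 with a charge of -0.01 e at the transition state. I do the same for its destination, with C9 with a charge of -0.07 e at the reactant end of the path beside C9 with a charge of 0.00 e at the transition state.

So I place the saddle point on the path. This is an early transition state, and the path has a single stage.

Now the energy, and I fix my terms: here the level is ωB97M-V/def2-TZVP//B3LYP-D3(BJ)/def2-SVP in the gas phase, energies are told in free energy (low modes after Grimme, 1 M) and a barrier is measured from the minimum at the reactant end of the path, save where something else is named. How high is the climb? The calculation gives a 27.3 kcal/mol barrier above the minimum at the reactant end of the path, in free energy (low modes after Grimme, 1 M) at ωB97M-V/def2-TZVP//B3LYP-D3(BJ)/def2-SVP in the gas phase. Where does the step end? In the calculation, it ends with a -30.8 kcal/mol reaction energy between the minima at the two ends of the path, in free energy (low modes after Grimme, 1 M) at ωB97M-V/def2-TZVP//B3LYP-D3(BJ)/def2-SVP in the gas phase.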